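We begin at the reactant end of the path, with the ring closed and every bond as drawn. Let us put the whole step on the board: `CC(=O)O[C:1]1=[CH:3][CH:5]=[CH:9][C:2](C)(C)[S:8]1>>CC(=O)O[C:1](/[CH:3]=[CH:5]\[CH:9]=[C:2](C)C)=[S:8]`. On the left stands a ring of six atoms, one of them sulfur. C1 carries S8, the acetate group and a double bond to C3. C5 and C9 share the second ring double bond. C2 is the saturated ring carbon: it holds two methyl groups and is joined to S8. On the right there is no ring, and a chain runs from C1 through C3, C5 and C9 to C2, which still holds its two methyl groups. C3 and C5 share the middle double bond, C9 and C2 share the one at the chain end, and S8 sits on C1 as the thiocarbonyl sulfur.

The step drawn here, read from left to right, is a six-electron ring opening of a 2H-thiopyran, in which the bond from sulfur to the saturated ring carbon breaks, to an open-chain thiocarbonyl compound with a cis middle double bond.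

We lay the two sides against each other and go through the bonds one at a time. S8-C2 breaks. S8-C1 rises to a double bond. C2-C9 rises to a double bond. C5-C3 rises to a double bond. C9-C5 drops to a single bond. C3-C1 drops to a single bond. Now we walk the path from the left side of the board and keep our eye on S8-C2, the one bond drawn as breaking.

The level is B3LYP-D3(BJ)/def2-SVP in the gas phase and the energies are given in electronic energy, unless something else is named; a barrier is counted from the minimum at the reactant end of the path. Bond orders are Wiberg bond orders in the IAO basis and charges are IAO charges. We look at S8-C2, and at 4% of the stretch of the path in which the bonds change the electronic energy at B3LYP-D3(BJ)/def2-SVP in the gas phase is 6.3 kcal/mol above the minimum at the reactant end of the path, with S8-C2 at 2.00 Å (bond order 0.88). Along the path the bonds change in one stage.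

At which point of the stretch is S8-C2 midway through its change? S8-C2 reaches half of its change at 55% of the stretch of the path in which the bonds change. Where does the transition state lie? The transition state comes at 67% of that stretch. And how far has the bond change come there? Judged by how far the bond change has come at the transition state, 68% (under 40% early, over 60% late), the transition state is late; the per cent of the stretch says where it lies on the way, which is another measure. We return to S8-C2 at the saddle point, where at 67% of the stretch of the path in which the bonds change the electronic energy at B3LYP-D3(BJ)/def2-SVP in the gas phase is 20.8 kcal/mol above the minimum at the reactant end of the path, with S8-C2 at 2.57 Å (bond order 0.33).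

At 67% of that stretch the path is not yet at its end: the energy there lies 8.4 kcal/mol above the minimum at the product end of the path. The calculation gives a reaction energy in electronic energy between the minima at the two ends of the path at B3LYP-D3(BJ)/def2-SVP in the gas phase that comes to 12.4 kcal/mol.

How high is the climb from the reactant end? The climb comes out as a barrier of 20.8 kcal/mol in electronic energy above the minimum at the reactant end of the path at B3LYP-D3(BJ)/def2-SVP in the gas phase. Beside it stands a barrier of 27.8 kcal/mol in electronic energy above the minimum at the reactant end of the path at ωB97M-V/def2-TZVP//B3LYP-D3(BJ)/def2-SVP in the gas phase.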